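Which bonds have to be made in `C=CC[N:3]=[N+:8]=[N-:6].C[C:2](C1CCC1)=[CH2:4]>>C=CC[N:3]1[N:8]=[N:6][CH2:4][C@:2]1(C)C1CCC1`? Two new bonds are needed: N3-C2 and N6-C4. N3 is the azide nitrogen that carries the allyl chain, and N6 is the terminal nitrogen of the azide. On the alkene, C2 bears the methyl group and the cyclobutyl ring, while C4 is the methylene end. What has to be given up? As drawn, C2-C4 drops to a single bond, and N3-N8 drops to a single bond. The product holds a ring of five atoms: N3, N8, N6, C4 and C2. The allyl chain is drawn alike on both sides.

As drawn, from left to right, this step is a 1,3-dipolar cycloaddition of an azide to an alkene.

A sceptic next asks where the structures come from. The saddle point and the minima on both sides were optimised at B3LYP-D3(BJ)/def2-SVP, and every other level here is a single point on those structures. Two questions stay open. How high is the barrier at each level? And how far does each number lie from the one at the geometry's own level?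

For the energies, here the level is B3LYP-D3(BJ)/def2-SVP in the gas phase, energies are told in electronic energy and a barrier is measured from the separated molecules, save where something else is named. The geometry's own level yields a barrier of 13.1 kcal/mol at B3LYP-D3(BJ)/def2-SVP in the gas phase, in electronic energy, above the separated molecules.

What do the single points say? The first of them brings a barrier of 21.5 kcal/mol at B3LYP/6-31G(d)//B3LYP-D3(BJ)/def2-SVP in the gas phase, in electronic energy, above the separated molecules. The second brings a barrier of 23.5 kcal/mol at M06-2X/def2-TZVP//B3LYP-D3(BJ)/def2-SVP in the gas phase, in electronic energy, above the separated molecules. The third brings a barrier of 22.1 kcal/mol at ωB97X-D/def2-TZVP//B3LYP-D3(BJ)/def2-SVP in the gas phase, in electronic energy, above the separated molecules.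

The product end of the path needs the same scrutiny. The geometry's own level assigns a reaction energy of -29.1 kcal/mol at B3LYP-D3(BJ)/def2-SVP in the gas phase, in electronic energy, between the separate, relaxed molecules of the two sides. The single points, in the same order, begin with a reaction energy of -20.6 kcal/mol at B3LYP/6-31G(d)//B3LYP-D3(BJ)/def2-SVP in the gas phase, in electronic energy, between the separate, relaxed molecules of the two sides. Next stands a reaction energy of -28.0 kcal/mol at M06-2X/def2-TZVP//B3LYP-D3(BJ)/def2-SVP in the gas phase, in electronic energy, between the separate, relaxed molecules of the two sides. The third single point assigns a reaction energy of -29.4 kcal/mol at ωB97X-D/def2-TZVP//B3LYP-D3(BJ)/def2-SVP in the gas phase, in electronic energy, between the separate, relaxed molecules of the two sides.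

That leaves the second question, taken level by level for the barrier. For the first single point, going from B3LYP-D3(BJ)/def2-SVP to B3LYP/6-31G(d)//B3LYP-D3(BJ)/def2-SVP, in electronic energy in the gas phase, raises the barrier, counted from the separated molecules, by 8.4 kcal/mol. For the second, going from B3LYP-D3(BJ)/def2-SVP to M06-2X/def2-TZVP//B3LYP-D3(BJ)/def2-SVP, in electronic energy in the gas phase, raises the barrier, counted from the separated molecules, by 10.4 kcal/mol. For the third, going from B3LYP-D3(BJ)/def2-SVP to ωB97X-D/def2-TZVP//B3LYP-D3(BJ)/def2-SVP, in electronic energy in the gas phase, raises the barrier, counted from the separated molecules, by 9.0 kcal/mol.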